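Two bonds have to be made across `C[C:1](C#N)=[N+:9]=[N-:3].c1coc([C:2]#[N:5])n1>>C[C@:1]1(C#N)[N:9]=[N:3][N:5]=[C:2]1c1ncco1`: C1-C2 and N3-N5. The step drawn here, read from left to right, is a 1,3-dipolar cycloaddition of a diazo compound to a cyano group. In the same step C1-N9 drops to a single bond, and C2-N5 drops from a triple to a double bond. The diazo compound `C[C:1](C#N)=[N+:9]=[N-:3]` has its carbon, C1, carrying a methyl group and a cyano group. From C1 the chain runs to N9, which carries the formal plus charge, and on to the end nitrogen N3, which carries the formal minus charge. The partner `[N:5]#[C:2]c1ncco1` is a five-membered oxazole ring with a cyano group on the ring carbon between the ring oxygen and the ring nitrogen. That cyano group is the one that reacts, with C2 as its carbon and N5 as its nitrogen. The product `C[C@:1]1(C#N)[N:9]=[N:3][N:5]=[C:2]1c1ncco1` has a new five-membered ring with three nitrogens in a row, N9, N3 and N5, and carries no formal charges. C1 is now a saturated ring carbon bearing the methyl and cyano groups, and C2 bears the oxazole ring. Both barriers are electronic energies in the gas phase, counted from the separated molecules, on geometries from B3LYP-D3(BJ)/def2-SVP. The barrier of this step: 21.8 kcal/mol at B3LYP/def2-SVP; 14.4 kcal/mol at B3LYP-D3(BJ)/def2-SVP; the move, -7.4 kcal/mol. Among the 57 steps of its class computed alike the median move is -6.8 kcal/mol; between -8.7 kcal/mol and -5.2 kcal/mol lie eight of ten: this step lies inside that span. The B3LYP-D3(BJ)/def2-SVP barrier of a next step computed alike is estimated from its B3LYP/def2-SVP barrier by adding the class's median, and 1.9 kcal/mol is the allowance: eight of ten or more of the counted steps lay inside. Taken as it is, this step's barrier at B3LYP/def2-SVP misses the one at B3LYP-D3(BJ)/def2-SVP by 7.4 kcal/mol; the sum comes to 15.0 kcal/mol with the median, 0.6 kcal/mol away: within the allowance. This step does not belong to the 57 steps counted.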